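Start with what sits around the reacting atoms in `C[N:6]([CH2:5][CH:2]=[CH2:9])[C:7](OC(F)(F)F)=[CH2:3]`. N6 carries three carbon groups: a methyl group, the allyl chain that begins at the methylene C5, and the vinylic carbon C7. C7 in turn bears a trifluoromethoxy group and is doubly bonded to the terminal methylene C3. The allyl chain runs from C5 through C2 to the terminal methylene C9. In the product `C/[N:6]=[C:7](/OC(F)(F)F)[CH2:3][CH2:9][CH:2]=[CH2:5]` the allyl piece has moved from nitrogen to carbon. C3-C9 forms. N6-C5 breaks. C7-N6 rises to a double bond and C5-C2 rises to a double bond. C3-C7 drops to a single bond and C2-C9 drops to a single bond. The reacting atoms form a ring of six atoms at the transition state, and the shape treated here is the boat.

What would one make of this from the drawings alone? The forecaster reasoned that nitrogen feeds electron density into the neighbouring double bond and makes C3 nucleophilic, so that the new carbon-carbon bond should develop before the bond from nitrogen to the allyl chain gives way. It thought the trifluoromethoxy group would pull density away from C3 and add something to the barrier. The forecaster argued that the boat should cost extra over a chair through eclipsing and poorer overlap, and it guessed its barrier on that footing. The cyclic shift of electrons was expected to keep the transition state central. The forecaster pictured one transition state with no intermediate, so the path should run in one stage.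

Now to the calculated path. On conventions, barriers are counted from the minimum at the reactant end of the path; unless something else is named they are given in electronic energy, in the gas phase, at B3LYP-D3(BJ)/def2-SVP. For the bonds, the bond orders are of Wiberg's kind, in the IAO basis.

The place to look on the way up is the pair of ends C3 and C9 against the bond from nitrogen to C5: at 25% of the stretch of the path in which the bonds change the electronic energy at B3LYP-D3(BJ)/def2-SVP in the gas phase is 28.4 kcal/mol above the minimum at the reactant end of the path, with C3-C9 at 2.59 Å (bond order 0.10), N6-C5 at 1.81 Å (0.72).

How high is the top? The saddle point of the boat path has a barrier in electronic energy above the minimum at the reactant end of the path at B3LYP-D3(BJ)/def2-SVP in the gas phase that comes to 35.4 kcal/mol. A single-point energy on the same geometry yields a barrier in electronic energy above the minimum at the reactant end of the path at ωB97M-V/def2-TZVP//B3LYP-D3(BJ)/def2-SVP in the gas phase that comes to 39.8 kcal/mol. On the height, the blind forecast of 27.0 kcal/mol for the barrier in electronic energy above the minimum at the reactant end of the path at B3LYP-D3(BJ)/def2-SVP in the gas phase lies 8.4 kcal/mol under the calculated value.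

Where on the path does that top stand? In the calculation the transition state lies at 47% of the stretch of the path in which the bonds change. The blind forecast that the transition state would be central holds: judged by how far the bond changes have come, the transition state is central.

Which of the two bonds has come further there? The bond orders say that at the transition state, N6-C5 is further along than C3-C9. Followed through the whole stretch, N6-C5 reaches half of its change at 42% of the stretch of the path in which the bonds change, while C3-C9 reaches half of its change at 59% of that stretch. As to the sequence, the blind forecast that C3-C9 would change before N6-C5 along the path does not hold: along the path C3-C9 lags behind N6-C5.

Does the path pause anywhere between the two bond changes? Regarding the form of the profile, the forecast that the path would run in one stage holds: the path has a single stage.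

What remains is the product end, where the thing to check is the new carbon-carbon link and the distance between nitrogen and its former allyl carbon: at 96% of the stretch of the path in which the bonds change the electronic energy at B3LYP-D3(BJ)/def2-SVP in the gas phase is 8.2 kcal/mol above the minimum at the reactant end of the path, with C3-C9 at 1.72 Å (bond order 0.89), N6-C5 at 2.55 Å (0.03).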